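Which groups sit on the reacting atoms? One molecule is `[CH:5]#[N+:3][CH2-:7]`. Its C5 carries one hydrogen, its C7 carries two, and N3 between them carries no other group. As drawn, N3 has the formal positive charge, C7 has the formal negative charge, and a triple bond joins C5 to N3. The other molecule is `CC(=O)O[CH:8]=[C:6](C)C`. Its C8 carries one hydrogen and the single-bonded oxygen of an acetate ester, its C6 carries two methyl groups, and a double bond joins C6 to C8. The product as drawn is `CC(=O)O[C@@H:8]1[CH2:7][N:3]=[CH:5][C:6]1(C)C`.

The step drawn here, read from left to right, is a 1,3-dipolar cycloaddition of a nitrile ylide to an alkene.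

Which atoms of the two molecules meet? C5 and C7 are the two ends of the three-atom chain, and C6 and C8 are the two ends of the alkene. The drawing pairs C5 with C6, the carbon with the two methyl groups, and C7 with C8, the carbon with the ester oxygen.

Which bonds change? The C5-C6 bond forms and the C7-C8 bond forms, in the same step. C6-C8 drops to a single bond.

What is new in the product? It holds a five-membered ring of N3, C5, C6, C8 and C7, and it has no formal charges. C6 now bears its two methyl groups and two ring carbons. C8 bears its hydrogen and ester oxygen, with a defined configuration as drawn. C7 is a methylene unit between N3 and C8, and C5 keeps its hydrogen and has a double bond to N3.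

The geometries come from B3LYP-D3(BJ)/def2-SVP; the barriers, electronic energies in the gas phase, count from the separated molecules. The barrier of this step: 8.0 kcal/mol at B3LYP-D3(BJ)/def2-SVP; 10.6 kcal/mol at ωB97M-V/def2-TZVP; the move, +2.6 kcal/mol. The class's own record, 104 steps computed alike: a median move of +2.7 kcal/mol, eight of ten from +2.2 kcal/mol to +3.2 kcal/mol: this step lies inside that span. The barrier at B3LYP-D3(BJ)/def2-SVP with the class's median added came within 0.5 kcal/mol of the barrier at ωB97M-V/def2-TZVP in eight of ten or more of these steps: allow for as much on a next step of the class. This step's own sum, 10.7 kcal/mol, misses its barrier at ωB97M-V/def2-TZVP by 0.1 kcal/mol: within the allowance; taken as it is, the barrier at B3LYP-D3(BJ)/def2-SVP misses that at ωB97M-V/def2-TZVP by 2.6 kcal/mol; this step is itself among the 104 steps counted.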